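`C/[N:7]=[C:6](\C(F)(F)F)[O:9][c:4]1ccc(C=O)cc1`

A trifluoromethyl group sits on C6 and a methyl group on N7 in the reactant `C/[N:7]=[C:6](\C(F)(F)F)[O:9][c:4]1ccc(C=O)cc1`, and a formyl group stands para to C4 on its benzene ring. The product is `C[N:7]([C:6](C(F)(F)F)=[O:9])[c:4]1ccc(C=O)cc1`. The step drawn here, read from left to right, is a Chapman rearrangement. The two molecules are isomers, and neither carries a formal charge. The reactant is an aryl imidate: C6 is double-bonded to N7 and single-bonded to O9, and O9 joins C6 to the ring at C4. Across the double bond between C6 and N7, the structure is drawn with the methyl group trans to O9. The product is a tertiary amide of trifluoroacetic acid, in which C6 is the carbonyl carbon, O9 the carbonyl oxygen and N7 the amide nitrogen. C4-N7 forms, between the ring carbon and the nitrogen that bears the methyl group. C4-O9 breaks, and O9 has no bond to the ring on the product side. In the same step C6-N7 drops to a single bond and O9-C6 rises to a double bond. O9, C6 and N7 make a chain of three atoms, and its two ends are the points at which the ring is attached on the two sides. A single level serves throughout, B3LYP-D3(BJ)/def2-SVP in the gas phase, for geometries and harmonic frequencies too; the class is one in which one molecule becomes another; both reaction energies are taken between the reactant and the product, each at its lowest located minimum, the reactant side's energy being taken off the product side's. This step has an electronic reaction energy of -20.3 kcal/mol; with zero-point energy it stands at -19.9 kcal/mol: a correction of +0.4 kcal/mol. The correction is a change in zero-point energy, the energy that every vibration keeps even at absolute zero: no molecule is gained or lost here, so the correction reflects stiffer or softer vibrations, not more or fewer of them. Taking every class together, over 14,077 computed steps in which one molecule becomes another, none larger than 26 non-hydrogen atoms, around a median of 0.0 kcal/mol, four in five of the corrections lie from -0.9 kcal/mol to +1.8 kcal/mol; for a step whose class is not counted, that gives: the electronic reaction energy as it stands, margin 1.8 kcal/mol. Set apart as this class, 151 counted steps show a median correction of +0.6 kcal/mol, with +0.3 kcal/mol to +0.8 kcal/mol for four in five; this step lies inside that range. The reaction energy with zero-point energy of a further step of this class is estimated by its electronic reaction energy plus 0.6 kcal/mol, the margin being 0.3 kcal/mol, that range's farthest reach from its median; the margins told here describe the correction's spread, not the reaction energy's accuracy. This step by the coarser rule: -20.3 kcal/mol unchanged, against -19.9 kcal/mol from the calculation, a gap of 0.4 kcal/mol, inside that rule's margin of 1.8 kcal/mol. By the class's median, -20.3 kcal/mol plus 0.6 kcal/mol, the estimate for this step is -19.7 kcal/mol: a gap of 0.2 kcal/mol to the computed -19.9 kcal/mol, inside the class's margin of 0.3 kcal/mol; on this step the class's rule is the closer of the two.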